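Take the reactant, `c1cncc(-c2c[cH:8][cH:1][cH:7][c:11]2[O:10][CH2:3][CH:2]=[CH2:4])c1`, and look with me at what sits on the reacting atoms. O10 stands on the ring carbon C11 and carries the allyl chain C3, C2, C4, with C4 at the free end. C11 has two ring neighbours: one bears the pyridine ring, and the other is C7, which bears a hydrogen. Where does the chain end up? On C7, as you can read from the product, `[CH2:3]=[CH:2][CH2:4][C@@H:7]1[CH:1]=[CH:8]C=C(c2cccnc2)[C:11]1=[O:10]`: C7-C4 forms and O10-C3 breaks.

What has to change besides? C11-O10 rises to a double bond, C3-C2 rises to a double bond, and C2-C4 drops to a single bond. Inside the carbon ring, C7-C11 drops to a single bond, C7-C1 drops to a single bond and C1-C8 rises to a double bond. At the saddle point, six of the labelled atoms form a ring with the shape of a chair, and a bond that changes lies outside that ring.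

The saddle point and the minima on both sides were optimised at B3LYP-D3(BJ)/def2-SVP in the gas phase. Every other level you meet today is a single point on those geometries. So you have two questions. What barrier does each level give for this step? And how far does each level stand from the geometry's own level?

Unless something else is named, an energy here is an electronic energy at B3LYP-D3(BJ)/def2-SVP in the gas phase, and a barrier is counted from the reactant at its lowest located minimum. For this step, the calculation gives a barrier of 31.9 kcal/mol in electronic energy above the reactant at its lowest located minimum at B3LYP-D3(BJ)/def2-SVP in the gas phase.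

Now the other levels, one at a time, beginning with those that keep the basis set of the optimisation. The first of them yields a barrier of 35.3 kcal/mol in electronic energy above the reactant at its lowest located minimum at PBE0-D3(BJ)/def2-SVP//B3LYP-D3(BJ)/def2-SVP in the gas phase. The second yields a barrier of 40.1 kcal/mol in electronic energy above the reactant at its lowest located minimum at ωB97X-D/def2-SVP//B3LYP-D3(BJ)/def2-SVP in the gas phase. Change the basis set, and you are looking at a barrier of 37.0 kcal/mol in electronic energy above the reactant at its lowest located minimum at ωB97X-D/6-311+G(d,p)//B3LYP-D3(BJ)/def2-SVP in the gas phase. What comes from the next name on your list? Here you have a barrier of 38.6 kcal/mol in electronic energy above the reactant at its lowest located minimum at ωB97M-V/def2-TZVP//B3LYP-D3(BJ)/def2-SVP in the gas phase. The last level brings a barrier of 39.3 kcal/mol in electronic energy above the reactant at its lowest located minimum at M06-2X/6-31G(d)//B3LYP-D3(BJ)/def2-SVP in the gas phase.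

What about the product side? Its home figure is a reaction energy of 9.8 kcal/mol in electronic energy between the separate, relaxed molecules of the two sides at B3LYP-D3(BJ)/def2-SVP in the gas phase. In the same order of levels, you next find a reaction energy of 9.4 kcal/mol in electronic energy between the separate, relaxed molecules of the two sides at PBE0-D3(BJ)/def2-SVP//B3LYP-D3(BJ)/def2-SVP in the gas phase. After it stands a reaction energy of 9.1 kcal/mol in electronic energy between the separate, relaxed molecules of the two sides at ωB97X-D/def2-SVP//B3LYP-D3(BJ)/def2-SVP in the gas phase. With another basis set, you have a reaction energy of 7.4 kcal/mol in electronic energy between the separate, relaxed molecules of the two sides at ωB97X-D/6-311+G(d,p)//B3LYP-D3(BJ)/def2-SVP in the gas phase. The next level gives a reaction energy of 9.3 kcal/mol in electronic energy between the separate, relaxed molecules of the two sides at ωB97M-V/def2-TZVP//B3LYP-D3(BJ)/def2-SVP in the gas phase. The list closes with a reaction energy of 11.2 kcal/mol in electronic energy between the separate, relaxed molecules of the two sides at M06-2X/6-31G(d)//B3LYP-D3(BJ)/def2-SVP in the gas phase.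

So how far does each barrier stand from the geometry's own level? Go through the list again, in the same order. Within the basis set of the optimisation, set against B3LYP-D3(BJ)/def2-SVP, PBE0-D3(BJ)/def2-SVP//B3LYP-D3(BJ)/def2-SVP raises the barrier, counted from the reactant at its lowest located minimum, by 3.3 kcal/mol, both in electronic energy in the gas phase. Next, set against B3LYP-D3(BJ)/def2-SVP, ωB97X-D/def2-SVP//B3LYP-D3(BJ)/def2-SVP raises the barrier, counted from the reactant at its lowest located minimum, by 8.2 kcal/mol, both in electronic energy in the gas phase. With the other basis set, set against B3LYP-D3(BJ)/def2-SVP, ωB97X-D/6-311+G(d,p)//B3LYP-D3(BJ)/def2-SVP raises the barrier, counted from the reactant at its lowest located minimum, by 5.1 kcal/mol, both in electronic energy in the gas phase. For the next name, set against B3LYP-D3(BJ)/def2-SVP, ωB97M-V/def2-TZVP//B3LYP-D3(BJ)/def2-SVP raises the barrier, counted from the reactant at its lowest located minimum, by 6.7 kcal/mol, both in electronic energy in the gas phase. And at the end of your list, set against B3LYP-D3(BJ)/def2-SVP, M06-2X/6-31G(d)//B3LYP-D3(BJ)/def2-SVP raises the barrier, counted from the reactant at its lowest located minimum, by 7.4 kcal/mol, both in electronic energy in the gas phase.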